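A: Start with `C[C:6](C)=[CH:8][O:5][C:3](N)=O`. C6 carries two methyl groups and a double bond to C8. C8 bears one hydrogen and the oxygen O5, and O5 is tied to C3, the carbon of a carbamoyl group, which also holds a carbonyl oxygen and an amino group.

B: Which bonds are in play?

A: Two paths leave this molecule. Path 1 is `C[C:6](C)=[CH:8][O:5][C:3](N)=O>>C[C:6](C)([C:3](N)=O)[CH:8]=[O:5]`. There C3-C6 forms and C3-O5 breaks, C8-O5 rises to a double bond, and C6-C8 drops to a single bond. The carbamoyl carbon moves from oxygen to the dimethyl carbon, and C8 ends as an aldehyde carbon.

B: And path 2?

A: Path 2 is `C[C:6](C)=[CH:8]O[C:3](=O)[NH2:9]>>C[C:6](C)([CH:8]1O[C:3]1=O)[NH2:9]`. Here the amino nitrogen carries the label N9. C3-C8 and C6-N9 form, C3-N9 breaks, and C6-C8 drops to a single bond. The product holds a ring of three atoms as drawn, made of C3, C8 and the oxygen between them, with the amino group now on C6. In both paths the reacting atoms form a ring of four atoms at the transition state.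

B: What would one expect from the structures alone?

A: The forecaster reasoned that path 1 would be a simple shift of C3 from O5 to C6. It argued that a new carbon-carbon bond and an aldehyde carbonyl should make that step run downhill. The forecaster thought that path 2 would be awkward, with N9 a poor leaving group bound for a tertiary carbon. It expected the product of path 2 to carry little of that payoff. The forecaster expected that path 1 would have the lower barrier, and it guessed a figure for the gap between the two. What follows is electronic energy at ωB97M-V/def2-TZVP on geometries from B3LYP-D3(BJ)/def2-SVP in the gas phase wherever nothing else is named, with each barrier counted from the minimum at the reactant end of the path. The blind forecast that path 1 would have the lower barrier holds: the barrier in electronic energy above the minimum at the reactant end of the path at ωB97M-V/def2-TZVP//B3LYP-D3(BJ)/def2-SVP in the gas phase on path 2, 83.7 kcal/mol, is higher than that on path 1, 70.0 kcal/mol. On the gap itself, the blind forecast of 25.0 kcal/mol for the gap by which path 1 would lie below the other, both barriers taken in electronic energy above the minimum at the reactant end of the path at ωB97M-V/def2-TZVP//B3LYP-D3(BJ)/def2-SVP in the gas phase, came out 11.3 kcal/mol too large.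

B: What do the transition states look like?

A: The charges are IAO charges and the bond orders are of Wiberg's kind, in the IAO basis, at B3LYP-D3(BJ)/def2-SVP. Around the ring of C3, C6, C8 and O5, on average the two forming and breaking bonds stand at 45% of their change in bond order at the transition state of path 1. Within that pair, at the transition state of path 1, C3-O5 is further along than C3-C6. The ring atoms there show O5 with a charge of -0.57 e at the transition state of path 1 and C6 with a charge of 0.02 e.

B: And the ring on path 2?

A: For C3, C8, C6 and N9, on average the three forming and breaking bonds stand at 48% of their change in bond order at the transition state of path 2. Among these bonds, C3-C8 is further along than C6-N9 at the transition state of path 2, and at the transition state of path 2, C3-C8 is further along than C3-N9. The ring atoms here show N9 with a charge of -0.46 e at the transition state of path 2, C6 with a charge of 0.20 e and C8 with a charge of -0.07 e.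

B: Put the two barriers side by side. What comes of it?

A: Path 1 is favoured over path 2, of the paths computed, and the barrier in electronic energy above the minimum at the reactant end of the path at ωB97M-V/def2-TZVP//B3LYP-D3(BJ)/def2-SVP in the gas phase of path 2 lies 13.7 kcal/mol above that of path 1.

B: Do the two transition states differ in where they stand on the path?

A: The transition state is central in both paths.

B: Then in how the bond changes keep pace with one another?

A: The synchronicity at the transition state of path 1, 0.30, is smaller than that at the transition state of path 2, 0.79.

B: What of C3, an atom that both rings share?

A: The charge on C3 at the transition state of path 1, 0.54 e, and that at the transition state of path 2, 0.53 e, are about the same.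

B: Last, the two ends of each path.

A: The reaction energy in electronic energy between the minima at the two ends of the path at ωB97M-V/def2-TZVP//B3LYP-D3(BJ)/def2-SVP in the gas phase on path 2, 31.8 kcal/mol, is higher than that on path 1, -1.9 kcal/mol.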